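`C[C:1](/C=[CH:7]\[O:3]N)=[CH2:4]`

With a methyl group on C1 and, on C7, the oxygen O3 that carries an amino group, what does the step `C[C:1](/C=[CH:7]\[O:3]N)=[CH2:4]>>C[C:1]1([CH2:4][O:3]N)C=[CH:7]1` do to its bonds? In this step, as in every member of its class, a carbon-carbon bond forms, a carbon-oxygen bond forms, a carbon-oxygen bond breaks and a carbon-carbon double bond becomes a single bond; the members are steps that start from one molecule, all from a public data set and recomputed here. Membership goes by the changing bonds and by which of them share an atom, not by what else the molecule bears; the largest member has 10 non-hydrogen atoms. The reactant is an open chain of four carbons with two double bonds. C4 is a methylene end, joined by a double bond to C1. C1 bears the methyl group and a single bond to an unlabelled methine carbon, and that carbon stands in a double bond to C7. C7 is the other end of the chain: it bears one hydrogen and O3, and O3 bears the amino group. Four labelled atoms carry the change: C1, C4, C7 and O3. C7-O3 breaks and C4-O3 forms, which hands the oxygen with its amino group from one end of the chain to the other. C1-C7 forms. C1-C4 drops to a single bond. What is new in the product is a three-membered carbon ring, a cyclopropene, closed by C1-C7 through the methine carbon. C1 now bears the methyl group and the methylene group C4, C4 bears O3, and C7 keeps one hydrogen on the ring double bond. The two barriers are taken from the minimum at the reactant end of the path; one level serves throughout, B3LYP-D3(BJ)/def2-SVP in the gas phase, for geometries and harmonic frequencies too; in this class one molecule passes through the saddle point. No vibration is ever at rest; what all of them keep at absolute zero is the zero-point energy, and its change enters the barrier. For this step the calculation gives 99.5 kcal/mol in electronic energy and 95.6 kcal/mol with zero-point energy: its correction is -3.9 kcal/mol. 120 of this class's steps give a median correction of -2.5 kcal/mol; their middle four fifths span -3.4 kcal/mol to -1.7 kcal/mol; the step told here lies under that range. Taking 2.5 kcal/mol off the electronic barrier of each of these steps gave the one with zero-point energy to within 0.9 kcal/mol in at least four cases in five: the margin to keep. Tried on this step: 99.5 kcal/mol with 2.5 kcal/mol taken off comes to 97.0 kcal/mol; the calculation gives 95.6 kcal/mol: 1.4 kcal/mol off, outside the margin.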